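I look at the alkene and read what is drawn: `C/[CH:4]=[CH:3]\CC#N`. C4 carries a methyl group. C3 carries a cyanomethyl group, a methylene end joined to a cyano group. Each of the two alkene carbons keeps one hydrogen. Both groups stand on the same side of the C3-C4 double bond. I commit to that picture of the alkene and move on.

Now the partner: `[N-:1]=[N+:7]=[O:5]`. It is a chain of three atoms, with N1 at one end, N7 in the middle and O5 at the other end. N1 bears the formal negative charge and N7 the formal positive charge. The two ends of the chain are different atoms. The two alkene carbons carry different groups. So there are two ways to join the chain to the alkene, and I write both down.

Path 1 is this one: `[N-:1]=[N+:7]=[O:5].C/[CH:4]=[CH:3]\CC#N>>C[C@H:4]1[O:5][N:7]=[N:1][C@H:3]1CC#N`. O5-C4 forms and N1-C3 forms. On this path the oxygen goes to the carbon with the methyl group, and the terminal nitrogen goes to the carbon with the cyanomethyl group.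

Path 2 is the other one: `[N-:1]=[N+:7]=[O:5].C/[CH:4]=[CH:3]\CC#N>>C[C@@H:4]1[N:1]=[N:7][O:5][C@@H:3]1CC#N`. O5-C3 forms and N1-C4 forms. Here the two pairs are swapped.

On each path two bonds form. C3-C4 drops to a single bond, and O5-N7 drops to a single bond. Each drawn product is a five-membered ring holding C3, C4, O5, N7 and N1, and neither product carries a formal charge. The methyl group and the cyano group take no part in the bonds that form. That settles the fork.

What should tell the two pairings apart? The forecaster reasoned, probably mistakenly, that N1 was the nucleophilic end of the chain and O5 the electrophilic end; in nitrous oxide the oxygen is usually the nucleophilic end and the terminal nitrogen the electrophilic one. It reasoned that the nitrogen-carbon bond would run ahead of the oxygen-carbon bond. The forecaster expected positive character to build up on the carbon receiving the oxygen. The forecaster thought that the methyl group would stabilise such character on C4. It judged that the cyanomethyl group would make C3 the better target for N1. The forecaster reasoned that both preferences would point to path 1. The forecaster expected that the two barriers would lie close together and that path 1 would have the lower one.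

Unless the sentence names something else, read every energy as electronic energy at ωB97M-V/def2-TZVP on geometries from B3LYP-D3(BJ)/def2-SVP in the gas phase and every barrier as measured from the separated molecules. Concerning the two pairings, the blind forecast that path 1 would have the lower barrier does not hold: the barrier in electronic energy above the separated molecules at ωB97M-V/def2-TZVP//B3LYP-D3(BJ)/def2-SVP in the gas phase on path 1, 27.7 kcal/mol, and that on path 2, 28.6 kcal/mol, are about the same.

I go to the saddle points next. At both of them the reacting atoms form a ring of five atoms. The bond orders are of Wiberg's kind, in the IAO basis, at B3LYP-D3(BJ)/def2-SVP.

I take path 1 now. Its optimised structure has lengths of 2.10 Å for O5-C4 and 2.02 Å for N1-C3 at the transition state of path 1. In the calculation, O5-C4 has covered 35% of the way to its product bond order, and N1-C3 has covered 44% of the way to its product bond order. I place this saddle point on its path: the transition state of path 1 is early.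

I turn to path 2 and ask the same questions. Its saddle point shows lengths of 2.08 Å for O5-C3 and 2.01 Å for N1-C4 at the transition state of path 2. Here O5-C3 has covered 35% of the way to its product bond order, and N1-C4 has covered 45% of the way to its product bond order. For its position, the transition state of path 2 is central.

Both barriers start from the same separated molecules. I set them side by side. The barrier in electronic energy above the separated molecules at ωB97M-V/def2-TZVP//B3LYP-D3(BJ)/def2-SVP in the gas phase of path 2 and that of path 1 lie 0.9 kcal/mol apart, which counts as about the same. I write the verdict down plainly: path 1 and path 2 lie too close to name a winner.

I still have the product side of each path to check. For the two rings, the reaction energy in electronic energy between the separate, relaxed molecules of the two sides at ωB97M-V/def2-TZVP//B3LYP-D3(BJ)/def2-SVP in the gas phase on path 1, -13.3 kcal/mol, and that on path 2, -13.6 kcal/mol, are about the same.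

I close with the second pair of barriers: the barrier in electronic energy above the separated molecules at B3LYP-D3(BJ)/def2-SVP in the gas phase on path 1, 22.3 kcal/mol, and that on path 2, 23.3 kcal/mol, are about the same.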